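I start with what is drawn. The diene is `C=CC=C`, four carbons with nothing but hydrogens on them; with labels it is `[CH2:9]=[CH:2][CH:7]=[CH2:8]`. Its methylene ends are C9 and C8. The inner carbons are C2 and C7. The other molecule is `C=C(Br)C(=O)OC`, with labels `COC(=O)[C:5](Br)=[CH2:3]`. Its alkene has a bare methylene end, C3. The other alkene carbon, C5, carries both the bromine and the methyl ester group.

Now the bonds. C9-C3 forms. C8-C5 forms. C2-C7 rises to a double bond. C9-C2 drops to a single bond, C7-C8 drops to a single bond, and C3-C5 drops to a single bond. The product `COC(=O)[C@@:5]1(Br)[CH2:8][CH:7]=[CH:2][CH2:9][CH2:3]1` is a cyclohexene, and C5 in it is a stereocentre that holds bromine, ester and two ring carbons. At the saddle point the reacting atoms form a ring of six atoms, endo, with the diene s-cis.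

I need an energy now, so I fix the convention: what follows is electronic energy at B3LYP-D3(BJ)/def2-SVP in the gas phase wherever nothing else is named, with each barrier counted from the separated molecules. The saddle point and the minima on both sides were optimised at that level. Every other level is a single point on those geometries.

What is open? How high is the barrier at the geometry's own level? What does each of the other four levels do to it?

I take the shifts before the barriers. I begin with the level that shares its functional name with the geometry's own: set against B3LYP-D3(BJ)/def2-SVP, B3LYP/6-31G(d)//B3LYP-D3(BJ)/def2-SVP raises the barrier, counted from the separated molecules, by 9.9 kcal/mol, both in electronic energy in the gas phase (this shift includes the effect of dropping the dispersion correction). Next functional: set against B3LYP-D3(BJ)/def2-SVP, M06-2X/def2-TZVP//B3LYP-D3(BJ)/def2-SVP raises the barrier, counted from the separated molecules, by 6.0 kcal/mol, both in electronic energy in the gas phase. Then the last functional, one basis set after the other. Set against B3LYP-D3(BJ)/def2-SVP, ωB97X-D/def2-SVP//B3LYP-D3(BJ)/def2-SVP raises the barrier, counted from the separated molecules, by 4.4 kcal/mol, both in electronic energy in the gas phase. Set against B3LYP-D3(BJ)/def2-SVP, ωB97X-D/def2-TZVP//B3LYP-D3(BJ)/def2-SVP raises the barrier, counted from the separated molecules, by 8.0 kcal/mol, both in electronic energy in the gas phase.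

Now the barriers themselves, in the same order: on the geometries optimised at B3LYP-D3(BJ)/def2-SVP, the saddle point's and those of the minima on both sides, the barrier in electronic energy above the separated molecules in the gas phase comes to 9.7 kcal/mol at B3LYP-D3(BJ)/def2-SVP, 19.6 kcal/mol at B3LYP/6-31G(d), 15.7 kcal/mol at M06-2X/def2-TZVP, 14.0 kcal/mol at ωB97X-D/def2-SVP and 17.7 kcal/mol at ωB97X-D/def2-TZVP.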